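Student: Where on its path does the saddle point of this step lie, and how does that position compare with other steps of its kind?

Tutor: Begin with the groups at the reacting atoms, as they are drawn: `O=[C:1]=[CH:3]Cl.C[C:6](C)=[C:9]=O>>C[C:6]1(C)[C:1](=O)[C@@H:3](Cl)[C:9]1=O`. In the left-hand partner, `O=[C:1]=[CH:3]Cl`, C3 carries one chlorine and one hydrogen, and it is doubly bonded to C1. C1 is doubly bonded to an oxygen as well, and it carries no other group. In the right-hand partner, `C[C:6](C)=[C:9]=O`, C6 carries two methyl groups and no hydrogen, and it is doubly bonded to C9. C9 is doubly bonded to its oxygen and likewise carries no other group. Each partner is thus a chain of carbon, carbon and oxygen joined by two double bonds, and the two chains differ at the outer carbon: chlorine and hydrogen on C3, two methyl groups on C6.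

The step drawn here, read from left to right, is a [2+2] cycloaddition of two ketenes to a cyclobutane-1,3-dione.

Now go through the change atom by atom. C3 and C9 join in one new bond: C3-C9 forms. C1 and C6 join in the other: C1-C6 forms. Each new bond links the substituted carbon of one partner to the central carbon of the other. C3-C1 drops to a single bond, and C6-C9 drops to a single bond. C1 and C9 each keep their oxygen, now as a carbonyl group.

Read around the product, `C[C:6]1(C)[C:1](=O)[CH:3](Cl)[C:9]1=O`. C6 is bonded to C1, C1 to C3, C3 to C9, and C9 back to C6, so these four carbons close a four-membered ring. C3 keeps its chlorine and its hydrogen and now has a carbonyl carbon on each side. C6 keeps its two methyl groups and likewise has a carbonyl carbon on each side. With the atoms and bonds in place, the path itself comes next.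

How far a bond has come means the share that it has made of its change in Wiberg bond order between the path's two ends; energies are electronic, at B3LYP-D3(BJ)/def2-SVP, in the gas phase, counted from the complex of the two partners. The step has a barrier of 23.7 kcal/mol and a reaction energy of -28.2 kcal/mol. The saddle point in numbers: C3-C9 1.82 Å (bond order 0.54) and C1-C6 2.91 Å (bond order 0.08). 34%: so far, on the mean, the two forming bonds have come at the saddle point; over 68 steps of the class, computed alike, the median is 39%, and the middle eight tenths run from 29% to 47%: this step lies inside that span. Up to a reaction energy of -27.8 kcal/mol, their median, these steps make up the more downhill half, with saddle points at a median of 33%; the other half at 43%: in this class the bonds have come less far at the saddle points of the more downhill steps; this step is of the more downhill half. Its class beside two others computed alike, in the order of their median reaction energies; each gives that median and the median of how far the bonds have come at the saddle points: a retro-Diels-Alder loss of dinitrogen from a 3,6-dihydropyridazine to a diene, 274 steps: -31.5 kcal/mol, 38%; this step's class, 68 steps: -27.8 kcal/mol, 39%; a [2+2] cycloreversion of a beta-lactam to an alkene and an isocyanate, 34 steps: +13.8 kcal/mol, 66%. In 99 of every 100 steps of this step's class the bond that stands in C3-C9's place is further along at the saddle point than the one in C1-C6's, in 1 the other way round; in 0 the two are level or no call can be made; in this step C3-C9 is the further along. Within 10 points of the median of this step's class: there lie eight of ten or more of its steps, and so much a next step of the class has to allow for; less far the more downhill that next step is.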